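`C[NH:6]c1[n:1][nH:5][cH:4][cH:9]1`

What stays the same in both reactions can be read off the drawings. The reactant is a five-membered ring holding two adjacent nitrogens, N1 and N5, with an exocyclic amino nitrogen, N6, on the ring carbon next to N1. In the product N1 and N5 are no longer bonded. N6-N1 forms, which closes a three-membered ring made of N6, N1 and the carbon between them. N1-N5 breaks, and N5 is left as the imine nitrogen of an open chain through C4 and C9. The product is drawn with a formal positive charge on N6 and a formal negative charge on N1. For the methyl member the step is `C[NH:6]c1[n:1][nH:5][cH:4][cH:9]1>>C[NH+:6]1C(=[CH:9][CH:4]=[NH:5])[N-:1]1`.

What is changed? Only the group on N6: a methyl group in `C[NH:6]c1[cH:9][cH:4][nH:5][n:1]1`, a hydrogen in `[NH2:6]c1[cH:9][cH:4][nH:5][n:1]1`. N6 is itself an atom that receives a new bond, and it is the atom drawn with the positive charge in the product. Three questions are open. What does the exchange do to the barrier? What does it do to the two bonds at the saddle point? What does it do to the charge on the atom that carries the group?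

Before any energy is named its terms have to be known: what follows is electronic energy at ωB97X-D3/def2-TZVP in the gas phase wherever nothing else is named, with each barrier counted from the reactant as the data set optimised it. The energies at ωB97X-D3/def2-TZVP are those of the data set of Grambow, Pattanaik and Green; the set checked for each saddle point that the motion of the imaginary mode fits the bonds that change and reports no path followed down from any of them; bond orders, charges and any energy named at B3LYP-D3(BJ)/def2-SVP are ours, on the data set's geometries. With that fixed, the barriers can be set side by side: going from the hydrogen member to the methyl member lowers the barrier in electronic energy at ωB97X-D3/def2-TZVP in the gas phase (above the reactant as the data set optimised it) by 3.3 kcal/mol, from 88.5 kcal/mol to 85.2 kcal/mol.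

Next the saddle points, and here too a definition is needed: by bond order is meant the Wiberg bond order in the IAO basis, by charge the IAO charge, at B3LYP-D3(BJ)/def2-SVP on the data set's geometries. The group stands on N6. The bond to ask about is then N6-N1, held against its partner N1-N5. For the methyl case the computed bond orders say that N1-N5 is further along than N6-N1 at the transition state of the methyl member. The same check has to be made separately for the other saddle point: at the transition state of the hydrogen member, N1-N5 is further along than N6-N1. Where does each saddle point lie between its two sides? On this, the transition state is late in both members.

Which quantities distinguish the two saddle points, and which do not? The calculation finds that the two members are about the same in the mean share of their change in bond order that the two forming and breaking bonds have made, the charge on N1, the charge on N5 and the synchronicity, all at the transition state. That leaves the substituted atom itself to be examined: the charge on N6 at the transition state of the hydrogen member, -0.34 e, is more negative than that at the transition state of the methyl member, -0.19 e.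

One question remains, namely what the product side comes to in each case, and on it the reaction energy in electronic energy at ωB97X-D3/def2-TZVP in the gas phase (between the two sides as the data set optimised them) for the hydrogen member, 80.0 kcal/mol, is higher than that for the methyl member, 74.1 kcal/mol.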